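Student: When I quote a barrier for this fragmentation, how much does the number depend on the level at which it was obtained?

Tutor: Let us look at the molecule before any number. The reactant is `C=[C:4](C(C)=[C:6]=[NH:2])[CH2:1][OH:9]`. C4 is an alkene carbon that bears a terminal methylene group, the hydroxymethyl group made of C1, O9 and H9, and a neighbouring carbon that carries a methyl group. That neighbour is doubly bonded to C6, and C6 is in turn doubly bonded to N2, which holds one hydrogen of its own. The products are `[O:9]=[CH2:1]` and `C=[C:4]1C(C)=[C:6]1[NH2:2]`.

Comparing the two sides tells us what must happen. The C1-C4 bond breaks and the O9-H9 bond breaks, which sets the hydroxymethyl group free as a molecule of its own, and in it C1-O9 rises to a double bond. H9 ends up on nitrogen, where the new bond N2-H9 forms. The bond C4-C6 closes, which gives a ring of three carbon atoms in the product, and N2-C6 drops to a single bond. At the saddle point the reacting atoms form a ring of six atoms.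

The saddle point and the minima on both sides of it were optimised at B3LYP-D3(BJ)/def2-SVP, and the other levels were evaluated on those structures. Two questions are open. How high is the barrier at each level? By how much does each of the other levels move it against the level of the geometry?

A convention comes before the energies: barriers are counted from the minimum at the reactant end of the path; unless something else is named they are given in electronic energy, in the gas phase, at B3LYP-D3(BJ)/def2-SVP. For the barriers, the barrier in electronic energy above the minimum at the reactant end of the path in the gas phase, always with the saddle point and the minima on both sides as optimised at B3LYP-D3(BJ)/def2-SVP, comes to 74.5 kcal/mol at B3LYP-D3(BJ)/def2-SVP, 79.3 kcal/mol at M06-2X/def2-TZVP and 80.3 kcal/mol at ωB97M-V/def2-TZVP.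

The reaction energies come next. At the geometry's own level the step has a reaction energy of 29.3 kcal/mol in electronic energy between the minima at the two ends of the path at B3LYP-D3(BJ)/def2-SVP in the gas phase. The next level yields a reaction energy of 30.7 kcal/mol in electronic energy between the minima at the two ends of the path at M06-2X/def2-TZVP//B3LYP-D3(BJ)/def2-SVP in the gas phase. The third assigns the step a reaction energy of 32.7 kcal/mol in electronic energy between the minima at the two ends of the path at ωB97M-V/def2-TZVP//B3LYP-D3(BJ)/def2-SVP in the gas phase.

Now the shifts of the barrier, in the same order of levels. Going from B3LYP-D3(BJ)/def2-SVP to M06-2X/def2-TZVP//B3LYP-D3(BJ)/def2-SVP, in electronic energy in the gas phase, raises the barrier, counted from the minimum at the reactant end of the path, by 4.8 kcal/mol. Going from B3LYP-D3(BJ)/def2-SVP to ωB97M-V/def2-TZVP//B3LYP-D3(BJ)/def2-SVP, in electronic energy in the gas phase, raises the barrier, counted from the minimum at the reactant end of the path, by 5.9 kcal/mol.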